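What barrier does the step `C=[C:6](C)[NH2:3].N/[CH:8]=[CH:1]\O>>C=[C:6](C)[C@@H:8](N)[C@@H:1](O)[NH2:3]` have, and how far does the number differ from level to level?

In `C=[C:6](C)[NH2:3]`, C6 carries three things: the amino group with N3, a methyl group and the methylene end of its double bond. In `N/[CH:8]=[CH:1]\O`, the double bond joins C1 and C8; C1 bears a hydroxyl group and C8 an amino group. In the product `C=[C:6](C)[C@@H:8](N)[C@H:1]([NH2:3])O`, C1 bears the hydroxyl group and N3, while C8 keeps its own amino group and is bonded to C6. The methyl group and the methylene end stay on C6. Reading the two sides against each other, two bonds form, C6-C8 and N3-C1, while C6-N3 breaks and C1-C8 drops to a single bond, all in the same step. N3 thus leaves C6 for C1, and C6 takes up C8 in its place. At the saddle point the reacting atoms C6, N3, C1 and C8 form a ring of four atoms.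

The saddle point and the minima on both sides were optimised at B3LYP-D3(BJ)/def2-SVP, and each further level named below is a single point on those geometries. How high is the barrier there, and what does each further level give?

What follows is electronic energy at B3LYP-D3(BJ)/def2-SVP in the gas phase wherever nothing else is named, with each barrier counted from the separated molecules. For this step the calculation finds a barrier in electronic energy above the separated molecules at B3LYP-D3(BJ)/def2-SVP in the gas phase that comes to 47.7 kcal/mol.

Next comes B3LYP/def2-SVP, which uses the same basis set. The step now shows a barrier in electronic energy above the separated molecules at B3LYP/def2-SVP//B3LYP-D3(BJ)/def2-SVP in the gas phase that comes to 54.9 kcal/mol. Set against B3LYP-D3(BJ)/def2-SVP, B3LYP/def2-SVP//B3LYP-D3(BJ)/def2-SVP raises the barrier, counted from the separated molecules, by 7.2 kcal/mol, both in electronic energy in the gas phase.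

Two levels remain, and they share one basis set. What does M06-2X/def2-TZVP give for this saddle point? The step comes out with a barrier in electronic energy above the separated molecules at M06-2X/def2-TZVP//B3LYP-D3(BJ)/def2-SVP in the gas phase that comes to 55.2 kcal/mol. Set against B3LYP-D3(BJ)/def2-SVP, M06-2X/def2-TZVP//B3LYP-D3(BJ)/def2-SVP raises the barrier, counted from the separated molecules, by 7.5 kcal/mol, both in electronic energy in the gas phase.

And what does ωB97M-V/def2-TZVP give on the same geometries? Here the step has a barrier in electronic energy above the separated molecules at ωB97M-V/def2-TZVP//B3LYP-D3(BJ)/def2-SVP in the gas phase that comes to 53.1 kcal/mol. Set against B3LYP-D3(BJ)/def2-SVP, ωB97M-V/def2-TZVP//B3LYP-D3(BJ)/def2-SVP raises the barrier, counted from the separated molecules, by 5.4 kcal/mol, both in electronic energy in the gas phase.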